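`C=[C:4]=[C:6](C)[C:9](N)(N)[CH3:7]`

Let us draw the ring in which the bonds change. It has four atoms: C7, C9, C6 and C4. In the reactant `C=[C:4]=[C:6](C)[C:9](N)(N)[CH3:7]`, C9 carries two amino groups and the methyl carbon C7, and it is bonded to C6. C6 bears a methyl group of its own and is one end of an allene; C4 is the middle carbon of that allene, with a methylene group on its other side. In the product `C=[C:4]([C:6](C)=[C:9](N)N)[CH3:7]`, the methyl carbon C7 stands on C4.

So we can list what the drawings demand. C7-C9 breaks. C7-C4 forms. C6-C4 drops to a single bond. C9-C6 rises to a double bond. The methylene double bond at C4 is drawn the same on both sides, and the two amino groups stay on C9. What we have is a methyl group that changes its place from one end of a three-carbon unit to the other, with the double bond shifted in the opposite sense.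

Now our questions. How far apart are C7 and its two partners at the saddle point? Which of the two bonds to C7 has changed to the greater extent there? What does the methyl carbon carry in charge while it is held between two carbons?

Distances come before anything else, and the calculation gives a saddle point in which C7-C9 at the transition state, 2.34 Å, is longer than C7-C4, 2.14 Å.

For the extent of change we need a definition: by bond order is meant the Wiberg bond order in the IAO basis, by charge the IAO charge, at B3LYP-D3(BJ)/def2-SVP on the data set's geometries. With that in hand, the calculation gives C7-C9 with a bond order of 0.30 at the transition state and C7-C4 with a bond order of 0.44. As shares of the whole change, C7-C9 has made 70% of its change in bond order, and C7-C4 has made 42% of its change in bond order. At the transition state, C7-C4 is less advanced than C7-C9. On where the saddle point stands between the two sides, the two forming and breaking bonds have made 56% of their change in bond order on average at the transition state, and this is a central transition state.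

What about the two bonds of the ring that only change their order? For these the calculation finds C6-C4 with a bond order of 1.67 at the transition state and C9-C6 with a bond order of 1.06.

On the question of charge, the calculation puts -0.56 e on C7, next to 0.31 e on C9 and 0.06 e on C4.

Only now do we ask how high the climb is, and for that we fix our convention: unless something else is named, an energy here is an electronic energy at B3LYP-D3/TZVP in the gas phase, and a barrier is counted from the reactant as the data set optimised it on its own. The RGD1 data set reports no path followed from this saddle point at a DFT level; it assigned the saddle point to this reaction with a trained classifier; the energies, at B3LYP-D3/TZVP, are the set's own, and the bond orders and charges are ours, at B3LYP-D3(BJ)/def2-SVP on the set's geometries. The data set lists this step in the opposite direction: the side told here as the reactant is the one that it lists as the product, and the barrier told here is counted from the data set's own energies of the saddle point and of that side.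

For the height, the calculation gives a barrier of 71.1 kcal/mol in electronic energy at B3LYP-D3/TZVP in the gas phase (above the reactant as the data set optimised it on its own). How do the two sides compare? The calculation gives a reaction energy in electronic energy at B3LYP-D3/TZVP in the gas phase (between the molecules of the two sides, each as the data set optimised it on its own) that comes to -18.3 kcal/mol. For the way back, from the product to the same saddle point, it gives a reverse barrier of 89.4 kcal/mol in electronic energy at B3LYP-D3/TZVP in the gas phase (above the product as the data set optimised it on its own).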